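Start with the substituents on the starting material, `C[Si](C)(C)O[C@H:7](C)/[CH:4]=[CH:9]\[CH:1]=[CH2:8]`. C7 is a saturated carbon that carries a methyl group, a trimethylsilyloxy group and one hydrogen, H7. Next to it sits a diene: C4 and C9 are joined by a double bond, C9 is joined to C1, and C1 and C8 make the second double bond, with C8 as the methylene end. C4 has one hydrogen of its own and stands directly beside the carbon that bears the silyloxy group.

Written out with its labels, the change is `C[Si](C)(C)O[C@H:7](C)/[CH:4]=[CH:9]\[CH:1]=[CH2:8]>>C[Si](C)(C)O/[C:7](C)=[CH:4]\[CH:9]=[CH:1]/[CH3:8]`. H7 moves from C7 to C8: H7-C7 breaks and H7-C8 forms. C7-C4 and C9-C1 each rise to a double bond, while C4-C9 and C1-C8 each drop to a single bond.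

Both paths make and break exactly these bonds, and they part only in the product. The ZZ-alkenes path ends at `[CH3:8]/[CH:1]=[CH:9]\[CH:4]=[C:7](\C)O[Si](C)(C)C`, the EZ-alkenes path at `[CH3:8]/[CH:1]=[CH:9]\[CH:4]=[C:7](/C)O[Si](C)(C)C`. The difference lies at the new double bond between C7 and C4: in the ZZ-alkenes product the silyloxy group stands on the same side as C9, and in the EZ-alkenes product the methyl group stands there.

From the structures alone, the question would be which of the two groups would take up less room on that inner side. The forecaster reasoned that the inner position would be the tight spot in the transition state. It reasoned that the oxygen would carry no hydrogens and that the silyl part would swing away from the reacting atoms. The forecaster thought that a methyl group with its three hydrogens would present more to those atoms. It judged that the oxygen lone pairs would help both paths alike. The forecaster expected that the ZZ-alkenes path would have the lower barrier. It judged that the two groups would differ too little in size for a wide gap.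

Unless something else is named, an energy here is an electronic energy at ωB97M-V/def2-TZVP on geometries from B3LYP-D3(BJ)/def2-SVP in the gas phase, and a barrier is counted from the reactant at its lowest located minimum. On the two barriers, the blind forecast that the ZZ-alkenes path would have the lower barrier does not hold: the barrier in electronic energy above the reactant at its lowest located minimum at ωB97M-V/def2-TZVP//B3LYP-D3(BJ)/def2-SVP in the gas phase on the EZ-alkenes path, 36.6 kcal/mol, is lower than that on the ZZ-alkenes path, 37.8 kcal/mol. The blind forecast of 1.5 kcal/mol for the gap by which the ZZ-alkenes path would lie below the other, both barriers taken in electronic energy above the reactant at its lowest located minimum at ωB97M-V/def2-TZVP//B3LYP-D3(BJ)/def2-SVP in the gas phase, came out 2.7 kcal/mol too large. In the calculation, the barrier in electronic energy above the reactant at its lowest located minimum at ωB97M-V/def2-TZVP//B3LYP-D3(BJ)/def2-SVP in the gas phase of the EZ-alkenes path lies 1.2 kcal/mol below that of the ZZ-alkenes path, and the EZ-alkenes path is favoured over the ZZ-alkenes path, of the paths computed.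

What do the two transition states look like? The moving hydrogen is the thing to measure. Charges are IAO charges and bond orders are Wiberg bond orders in the IAO basis, at B3LYP-D3(BJ)/def2-SVP. Take the ZZ-alkenes path: H7-C8 at the ZZ-alkenes transition state, 1.44 Å, and H7-C7, 1.43 Å, are about the same, and at the ZZ-alkenes transition state, H7-C7 and H7-C8 are about equally far along. On the EZ-alkenes path, H7-C8 at the EZ-alkenes transition state, 1.43 Å, and H7-C7, 1.42 Å, are about the same, and H7-C7 and H7-C8 are about equally far along at the EZ-alkenes transition state. Along the path as a whole, the transition state is central in both paths. Set side by side, the two paths are about the same in the H7-C8 distance, the H7-C7 distance, the charge on H7, the charge on C7 and the charge on C8, all at the transition state.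

Further on, at the product end, the reaction energy in electronic energy between the separate, relaxed molecules of the two sides at ωB97M-V/def2-TZVP//B3LYP-D3(BJ)/def2-SVP in the gas phase on the ZZ-alkenes path, -7.0 kcal/mol, and that on the EZ-alkenes path, -6.3 kcal/mol, are about the same. Last comes the pair of barriers from the geometry optimisation, where the barrier in electronic energy above the reactant at its lowest located minimum at B3LYP-D3(BJ)/def2-SVP in the gas phase on the ZZ-alkenes path, 32.9 kcal/mol, and that on the EZ-alkenes path, 32.3 kcal/mol, are about the same.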